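Student: when somebody quotes the barrier of this cycloaddition, which number do they mean?

Start with the drawn structures. The diene `F[C:3]([CH:5]=[CH2:9])=[CH2:8]` carries a fluorine on its inner carbon C3, and its ends C8 and C9 are plain methylene groups. The alkene `COC(=O)[C:1](F)=[CH2:4]` carries both a fluorine and the methyl ester group on C1, while C4 is a bare methylene end. The new bonds C9-C1 and C8-C4 form, and they close the six-membered ring of `COC(=O)[C@:1]1(F)[CH2:9][CH:5]=[C:3](F)[CH2:8][CH2:4]1`. At the saddle point the reacting atoms form a ring of six atoms, endo, with the diene s-cis.

The forecaster reasoned that the ester group would pull electrons from the alkene and ease the climb. It thought that the fluorine beside it would do little on balance, so that the alkene should count as moderately activated. For the reaction energy, the forecaster argued that trading two pi bonds for two sigma bonds should release much energy.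

Now a convention is needed: energies are given in electronic energy at ωB97M-V/def2-TZVP//B3LYP-D3(BJ)/def2-SVP in the gas phase, unless something else is named, and a barrier is counted from the separated molecules. For this saddle point the calculation finds a barrier in electronic energy above the separated molecules at ωB97M-V/def2-TZVP//B3LYP-D3(BJ)/def2-SVP in the gas phase that comes to 19.9 kcal/mol. On that number, the blind forecast of 21.0 kcal/mol for the barrier in electronic energy above the separated molecules at ωB97M-V/def2-TZVP//B3LYP-D3(BJ)/def2-SVP in the gas phase came out 1.1 kcal/mol too high, which counts as a hit. The product side closes with a reaction energy in electronic energy between the separate, relaxed molecules of the two sides at ωB97M-V/def2-TZVP//B3LYP-D3(BJ)/def2-SVP in the gas phase that comes to -49.2 kcal/mol. The blind forecast of -40.0 kcal/mol for the reaction energy in electronic energy between the separate, relaxed molecules of the two sides at ωB97M-V/def2-TZVP//B3LYP-D3(BJ)/def2-SVP in the gas phase came out 9.2 kcal/mol too high.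

Next, walk through the kinds of energy. With vibrations in their ground states included, going from electronic energy to electronic energy with zero-point energy at B3LYP-D3(BJ)/def2-SVP in the gas phase raises the barrier, counted from the separated molecules, by 1.4 kcal/mol. The enthalpy of activation is the difference in heat content between the saddle point and the reactants at the chosen temperature. For this step, going from electronic energy to enthalpy at B3LYP-D3(BJ)/def2-SVP in the gas phase moves the barrier, counted from the separated molecules, by 0.7 kcal/mol, which counts as about the same. The free energy is another matter: going from electronic energy to free energy (harmonic, 1 atm) at B3LYP-D3(BJ)/def2-SVP in the gas phase raises the barrier, counted from the separated molecules, by 14.6 kcal/mol. With the low modes treated after Grimme and the standard state changed, one obtains a barrier in free energy (low modes after Grimme, 1 M) above the separated molecules at ωB97M-V/def2-TZVP//B3LYP-D3(BJ)/def2-SVP in the gas phase that comes to 33.1 kcal/mol.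

Finally, the starting point of the count. The two partners can form a complex, and the same saddle point then has a barrier in electronic energy above the complex of the two partners at ωB97M-V/def2-TZVP//B3LYP-D3(BJ)/def2-SVP in the gas phase that comes to 20.9 kcal/mol.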